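`CC(C)C[C:7]([C:5](C)=[O:9])=[C:8]=[O:4].CO[C:1]#[CH:10]>>CO[c:1]1[c:8](=[O:4])[c:7](CC(C)C)[c:5](C)[o:9][cH:10]1`

`CC(C)C[C:7]([C:5](C)=[O:9])=[C:8]=[O:4].C[C:1]#[CH:10]>>CC(C)C[c:7]1[c:5](C)[o:9][cH:10][c:1](C)[c:8]1=[O:4]`

Taken from left to right as drawn, the one reaction is a [4+2] cycloaddition of an alpha-oxoketene with an alkyne to a 4H-pyran-4-one and so is the other.

Same in both: the left-hand side holds one alpha-oxoketene, with identical atom labels in the methoxy member and the methyl member. In it C7 is double-bonded to C8, C8 is double-bonded to O4, and C7 is also bonded to C5, the ketone carbon with its double bond to O9. Beside it on the left stands a terminal alkyne, with the triple bond C10-C1 and the hydrogen on C10. The right-hand side of each member is one molecule with a six-membered ring that holds one oxygen. The ring path reads O9, C10, C1, C8, C7, C5, and O4 lies outside it as the carbonyl oxygen on C8. New on the right: O9-C10 forms and C8-C1 forms, in both members. No link between atoms is lost. What goes is multiple bonding: O9-C5 drops to a single bond, C7-C8 drops to a single bond, and C10-C1, triple on the left, is double on the right, while C5-C7 rises to a double bond. The changed group is the one on C1: a methoxy group in the methoxy member, a methyl group in the methyl member. On both sides it stands directly on C1, an atom whose bonds change, attached through its oxygen in the methoxy member and through its carbon in the methyl member.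

Reaction energies are ranked with their signs, the more negative being the lower, and not ranked at 1.0 kcal/mol or less apart; either member's reaction energy is a difference between the separate, relaxed molecules of the two sides: right-hand side less left-hand side; neither kind of energy has structures of its own: structures and harmonic frequencies are those of B3LYP-D3(BJ)/def2-SVP; the reaction energies compared come from the single level B3LYP-D3(BJ)/def2-SVP, for the gas phase; each free energy is that of ideal gases at 1 atm and 298.15 K; a product that is one molecule has less free motion than the two reactants had, and only the free energy counts that loss of entropy.

In electronic energy the reaction energy of the methoxy member is -67.4 kcal/mol and that of the methyl member -63.7 kcal/mol: a difference of 3.7 kcal/mol, and the methoxy member lies lower.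

Taken in free energy, the reaction energy is -46.3 kcal/mol in the methoxy member's case and -44.0 kcal/mol in the methyl member's: the methoxy member is lower in reaction energy by 2.3 kcal/mol.

Run the methyl member's reaction forwards and the methoxy member's backwards, on paper: the energy of that exchange is the methyl member's reaction energy less the methoxy member's.

On going from electronic energy to free energy the reaction energy of the methoxy member shifts by +21.1 kcal/mol, the one of the methyl member by +19.7 kcal/mol; the difference reads +3.7 kcal/mol in electronic energy and +2.3 kcal/mol in free energy and so changes by 1.4 kcal/mol.

From 229 reactions of this class 333 pairs were formed and counted: a reaction energy shifts by 18.8 kcal/mol in the median, a difference by 0.5 kcal/mol (sizes only); eight in ten differences change by 1.1 kcal/mol at most; a lower member is named in electronic energy in 217 pairs; in free energy that member stays lower in 201, gives way in none, and the call is too close in 16; this pair is part of that count.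

For a pair of the class that was not counted, take the difference as it stands in electronic energy and use that value in free energy: eight pairs out of ten stay within 1.1 kcal/mol; the ranking is kept in 201 of 217 ranked pairs; one reaction energy alone shifts by 18.8 kcal/mol in the median, at least double the 0.5 kcal/mol of a difference; the 1.1 kcal/mol reflects how the differences scatter, not how accurate the harmonic treatment is.

The rule, applied to this pair, misses by 1.4 kcal/mol, outside the 1.1 kcal/mol allowed; the ranking is the same both times: the methoxy member lies lower in electronic energy and in free energy.

How often such an estimate holds was counted on some computed cases of the class; for further cases it may hold less often.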